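Look at what sits on the reacting atoms of `COC(=O)C[C:7]1=[C:1](C)[CH2:5]O[CH2:3]1`. You have a five-membered ring of four carbons and one oxygen. C5 and C3 are the two ring methylene carbons, and each is bonded directly to the ring oxygen. C5 carries H5 and a second hydrogen; C3 carries H3 and a second hydrogen. What stands next to them? Next to C5 stands C1, which bears a methyl group. Next to C3 stands C7, which bears a side chain: a methylene group carrying the ester group. C1 and C7 are joined to each other by the one double bond of the ring.

Now write out the whole change: `COC(=O)C[C:7]1=[C:1](C)[CH2:5]O[CH2:3]1>>COC(=O)C[c:7]1[c:1](C)[cH:5]o[cH:3]1.[H][H]`. On the right you find `COC(=O)Cc1cocc1C`, a furan ring with the same methyl group and the same side chain, and `[H][H]`, dihydrogen. As drawn, from left to right, this step is a loss of dihydrogen from a five-membered ring (a 1,4-elimination across the ring).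

Which bonds have to change? Start with the hydrogens. H5 leaves C5 and H3 leaves C3, so H5-C5 breaks and C3-H3 breaks, while H5-H3 forms. That makes one bond formed and two broken. You can check this by counting: C5 and C3 each keep one hydrogen in the product, and the two hydrogens they give up are the two atoms of the dihydrogen molecule.

And the ring carbons? C5-C1 rises to a double bond. C7-C3 rises to a double bond. C1-C7 drops to a single bond. So the single double bond of the reactant, between C1 and C7, gives way to two double bonds, and each of these has one end on a carbon bonded to the ring oxygen.

What stays as it was? The ring oxygen keeps its bonds to C5 and C3 on both sides of the arrow. The methyl group stays on C1, the side chain stays on C7, and the ester group at the end of that chain is untouched. That leaves the three bonds at the hydrogens and the three ring bonds C5-C1, C7-C3 and C1-C7 as the bonds of this step.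

How far a bond has come means the share that it has made of its change in Wiberg bond order between the path's two ends; energies are electronic, at B3LYP-D3(BJ)/def2-SVP, in the gas phase, counted from the minimum at the reactant end of the path. 52.1 kcal/mol up to the saddle point, +12.9 kcal/mol from end to end of the path. The saddle point has H5-H3 at 1.06 Å (bond order 0.42), H5-C5 at 1.51 Å (bond order 0.46) and C3-H3 at 1.51 Å (bond order 0.46). There the three forming and breaking bonds have come 48% of their way on the mean; in its class, 163 steps computed alike, the median is 47% and eight of ten lie between 45% and 55%: this step lies inside that span. Up to a reaction energy of +9.1 kcal/mol, their median, these steps make up the less uphill half, with saddle points at a median of 45%; the other half at 48%: in this class the bonds have come less far at the saddle points of the less uphill steps; this step is of the more uphill half. Taken class by class, 159 classes computed alike: the classes' saddle points lie at a median of 26% in the third with the most downhill median reaction energies (-108.0 kcal/mol to -34.6 kcal/mol), 39% in the middle third, 51% in the third at the uphill end (-9.5 kcal/mol to +38.3 kcal/mol); this step's class, at +9.1 kcal/mol, belongs to the last third; for related steps textbooks know this direction, the more downhill the earlier the saddle point, as the Hammond postulate. Eight of ten or more of the steps of this step's class keep within 8 points of its median; allow for as much on a next step of the class; less far the less uphill that next step is.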